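Here is the step, as drawn: `C[C:10]([CH3:8])=[C:7](C)[N-:1][N+:2]#[C:9]C1CCC1>>C[C:10](=[CH2:8])/[C:7](C)=[N:1]\[N:2]=[CH:9]\C1CCC1`. I start with the bonds. H8-C8 has to break and H8-C9 has to form. So H8 leaves C8, a methyl carbon on C10, and ends up on C9, the nitrile carbon. Those are the only two bonds to hydrogen that change. Now I walk the chain that links C8 to C9. C8-C10 rises to a double bond. C10-C7 drops to a single bond. C7-N1 rises to a double bond. N2-C9 is triple on the left and double on the right. On the left, N1 carries the minus charge and N2 the plus charge. On the right, both are neutral. I note the groups too. C10 holds a second methyl group, C7 holds a methyl group, and C9 holds the cyclobutyl group.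

As drawn, from left to right, this step is a [1,6] shift of hydrogen from a methyl group, cis to the dipole on the far carbon of the vinyl group, to the nitrile carbon of an N-vinyl nitrile imine, giving an azine. This shift is one of two rival steps of this nitrile imine, and this calculation does not show it to beat the other, ring closure to a 4H-pyrazole.

I have my questions. How long are the two bonds to H8 at the transition state? Which of them has come further? How far has the chain moved? How high is the climb, and where does it end?

I take the lengths. For scale, the two end points have H8-C8 measuring 1.11 Å at the reactant end of the path and H8-C9 measuring 1.11 Å at the product end of the path. The optimised saddle point holds H8 between its two carbons, with H8-C9 at 1.39 Å and H8-C8 at 1.34 Å at the transition state.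

Now for progress. The charges are IAO charges and the bond orders are of Wiberg's kind, in the IAO basis, at B3LYP-D3(BJ)/def2-SVP. H8-C9 stands at 45% of its change in bond order at the transition state, and H8-C8 stands at 47% of its change in bond order. At the transition state, H8-C8 and H8-C9 are about equally far along. The two forming and breaking bonds have made 46% of their change in bond order on average at the transition state, and this is a central transition state. The path has a single stage.

On to the chain. The calculation has a C8-C10 bond order of 1.28 at the transition state, a C10-C7 bond order of 1.45 and an N1-N2 bond order of 1.36.

Does H8 change its charge on the way across? I set a charge of 0.12 e on H8 at the reactant end of the path beside a charge of 0.12 e on H8 at the transition state.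

That leaves the energy. Here the level is ωB97M-V/def2-TZVP//B3LYP-D3(BJ)/def2-SVP in the gas phase, energies are told in free energy (harmonic, 1 M) and a barrier is measured from the reactant at its lowest located minimum, save where something else is named. How high is the climb? The calculation gives a barrier of 23.8 kcal/mol above the reactant at its lowest located minimum, in free energy (harmonic, 1 M) at ωB97M-V/def2-TZVP//B3LYP-D3(BJ)/def2-SVP in the gas phase. Where does the step end? It closes with a -26.6 kcal/mol reaction energy between the reactant and the product, each at its lowest located minimum, in free energy (harmonic, 1 M) at ωB97M-V/def2-TZVP//B3LYP-D3(BJ)/def2-SVP in the gas phase.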